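Question: which bonds change in `O=C1C[CH:5](O)[CH2:6]1>>[H][H].O=C1C[C:5](O)=[CH:6]1`, how high is the barrier of this step, and what does that barrier say for a next step of the same kind?

The bonds to be made and broken are these: H5-H6 forms, C5-H5 breaks, C6-H6 breaks, and C5-C6 rises to a double bond. The steps of its class are taken from two public data sets and computed anew: those in which the same pattern of bonds between the same elements forms, breaks and changes in order.

The reactant, `O=C1C[CH:5](O)[CH2:6]1`, is a cyclobutanone with a hydroxyl group on its ring of four carbon atoms. Going round the ring from the ketone carbon, one meets a methylene group, then C5, then C6, and C6 closes the ring back to the ketone carbon. C5 carries the hydroxyl group and H5, so it is the carbon of a secondary alcohol. C6 carries H6 and a second hydrogen atom that stays in place, and it is bonded directly to the ketone carbon. C5 and C6 are neighbours, so H5 and H6 stand on adjacent ring carbons. The reactant is the only species on the left of the arrow: no base, acid or other partner is drawn, and every species is neutral as drawn. H5 and H6 leave as one molecule, dihydrogen, `[H][H]`. The carbon-oxygen bond at C5, the ketone group and the ring bonds to the methylene group are untouched in this step. At the saddle point, H5, H6, C5 and C6 form a ring of four atoms. The new feature of the organic product, `O=C1[CH:6]=[C:5](O)C1`, is the double bond between C5 and C6 inside the ring, directly beside the ketone carbon, with C5 now bearing the hydroxyl group and C6 a single hydrogen atom.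

Barriers from the minimum at the reactant end of the path, in electronic energy, in the gas phase, on geometries optimised at B3LYP-D3(BJ)/def2-SVP. From M06-2X/def2-TZVP to ωB97M-V/def2-TZVP this step's barrier goes from 95.4 kcal/mol to 95.1 kcal/mol: by -0.3 kcal/mol. Its class, 89 steps computed alike, has a median of -0.5 kcal/mol for that change, with eight of ten from -2.1 kcal/mol to +0.2 kcal/mol: this step lies inside that span. Between M06-2X/def2-TZVP and ωB97M-V/def2-TZVP the class's median move is small, -0.5 kcal/mol: on a next step of this class computed alike it is the allowance that counts: 1.6 kcal/mol around the barrier at M06-2X/def2-TZVP with the median added, as in eight of ten or more of these steps. For this step the sum is 94.9 kcal/mol and the barrier at ωB97M-V/def2-TZVP 95.1 kcal/mol: 0.2 kcal/mol apart, within the allowance; taken as it is, the barrier at M06-2X/def2-TZVP misses that at ωB97M-V/def2-TZVP by 0.3 kcal/mol; this step is itself among the 89 steps counted.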